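How far along its path does the saddle point of this step lie, and does the step go with others of its kind?

Let us take that slowly, and start with the groups that sit on or next to the reacting atoms, reading them off the drawing: `C/[N+:3]([CH2-:4])=[CH:9]/[C:1](C)=[O:7].C[Se][CH:8]=[CH2:10]>>C[Se][C@@H:8]1[CH2:4][N:3](C)[C@H:9]([C:1](C)=[O:7])[CH2:10]1`. In the molecule on the left, N3 carries a methyl group and a formal positive charge. C4, bonded to N3, is a methylene end with a formal negative charge. C9, the other carbon on N3, carries one hydrogen and an acetyl group, and that group is attached through its carbonyl carbon C1, with O7 as its oxygen. The reacting atoms of this molecule are therefore the chain C4, N3, C9, with the acetyl group directly on one end and nothing but hydrogens on the other. In the second molecule, C8 carries one hydrogen and a selenium atom, and that selenium bears a methyl group. C10, the other alkene carbon, is an unsubstituted methylene end.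

As drawn, from left to right, this step is a 1,3-dipolar cycloaddition of an azomethine ylide to an alkene.

Now let us go through what changes between the two sides of the drawing. Two bonds form, C9-C10 and C4-C8. Nothing breaks as drawn. C10-C8 drops to a single bond, and so does N3-C9. So the methylene end of the ylide joins the selenium-bearing carbon, and the acetyl-bearing carbon joins the methylene end of the alkene.

The product is a saturated five-membered ring containing one nitrogen. Walking round it from N3, we meet C4, C8, C10 and C9, and C9 closes the circuit on N3. The methyl group stays on N3, the selenium group stays on C8 and the acetyl group stays on C9, so C10 is the ring carbon between the two substituted carbons. C4 and C10 are now both ring methylene groups. The product as drawn carries no formal charges, and it has two stereocentres, C8 and C9. The transition state of this step has the exo shape, with the acetyl carbonyl group s-cis to the reacting N3-C9 double bond.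

Energies are electronic, at B3LYP-D3(BJ)/def2-SVP in the gas phase, counted from the complex of the two partners; how far a bond has come means the share made of its change in Wiberg bond order between the path's two ends. The step has a barrier of 10.7 kcal/mol and a reaction energy of -36.1 kcal/mol. At the saddle point C9-C10 measures 2.48 Å (bond order 0.25) and C4-C8 measures 2.19 Å (bond order 0.39). There the two forming bonds have come 33% of their way on the mean; in its class, 258 steps computed alike, the median is 27% and eight of ten lie between 20% and 30%: this step lies over the upper end of that span. These steps split at their median reaction energy, -43.0 kcal/mol: the more downhill half has its saddle points at a median of 26%, the other half at 27%: within a point of each other: in this class the two halves do not part; this step is of the less downhill half. Three classes, computed alike and ordered by their median reaction energies, each with that median and, behind it, the median of how far the bonds have come at its saddle points: this step's own class, 258 steps: -43.0 kcal/mol, 27%; 299 steps of the kind a 1,3-dipolar cycloaddition of a sulfine (a thiocarbonyl oxide) to an alkene: -30.6 kcal/mol, 37%; 632 steps of the kind an electrocyclic ring opening of a cyclobutenone to a vinylketene: -1.5 kcal/mol, 59%. On a next step of this step's class allow for 7 points to either side of the class's median: eight of ten or more of its steps lie within that. For steps of this kind the more reliable ωB97M-V/def2-TZVP puts the reaction energy about 9 kcal/mol lower than B3LYP-D3(BJ)/def2-SVP does, which would make it about -45 kcal/mol for this step. At ωB97M-V/def2-TZVP the median reaction energy for this step's class would be about -52 kcal/mol in place of -43.0 kcal/mol. At ωB97M-V/def2-TZVP the median reaction energy for the 1,3-dipolar cycloaddition of a sulfine to an alkene would be about -27 kcal/mol in place of -30.6 kcal/mol.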